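Question: for the ring closure `C[C:7](C)=[N+:3]=[N-:1].C/[CH:2]=[CH:5]/C=O>>C[C:7]1(C)[N:3]=[N:1][C@H:5](C=O)[C@H:2]1C`, what would one forecast from the structures alone for the look of the transition state, the lengths of the two forming bonds and the barrier, and what does the calculation say to each item?

On seeing the structures, the forecaster thought of a cycloaddition in which a three-atom unit closes onto the carbon-carbon double bond of the other molecule. The forecaster reasoned that C7, with its two methyl groups, would be the nucleophilic end of that unit. It reasoned that C2 would be the electrophilic site of the enal, since the aldehyde group was thought to pull electron density toward itself through conjugation. The push was expected to run mainly through the contact of C7 with C2, so the forecaster expected that bond to be the shorter of the two at the saddle point and the contact of N1 with C5 to be the longer one. For the barrier, the forecaster assumed a low intrinsic electronic cost for this pairing. It reasoned that the methyl group on C2 would meet the methyl groups on C7 and add to the cost, while the same two methyl groups on C7 should make the attacking end more nucleophilic and partly compensate. The forecaster argued that closing a ring would cost entropy, but that much of this loss should already be paid in the preformed complex. From the release of energy expected on ring formation and from the long forming bonds, the forecaster inferred a saddle point close in geometry to the starting molecules.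

Now the calculation. To fix the names, partner A is `C[C:7](C)=[N+:3]=[N-:1]`, which bears N1, N3 and C7, and partner B is `C/[CH:2]=[CH:5]/C=O`, which bears C2 and C5. As drawn, C7-C2 forms and N1-C5 forms, and the product carries a ring of five atoms. The reacting atoms also make a ring of five atoms at the saddle point, with the aldehyde carbonyl group s-cis to the reacting C2-C5 double bond, and the path has a single stage. The optimised saddle point has C7-C2 measuring 2.17 Å at the transition state. The forecast of 2.25 Å for C7-C2 is 0.08 Å longer than the calculated value and counts as a hit. The second contact appears as N1-C5 measuring 2.44 Å. On this length, the forecast of 2.60 Å for N1-C5 is 0.16 Å longer than the calculated value.

How far have the bonds come? For the bookkeeping, the bond orders are of Wiberg's kind, in the IAO basis and the charges are IAO charges, at B3LYP-D3(BJ)/def2-SVP. In these terms C7-C2 has covered 40% of the way to its product bond order at the transition state, and N1-C5 has covered 21% of the way to its product bond order. Over both bonds, the two forming bonds have made 30% of their change in bond order on average. As to where the saddle point lies on the path, the blind forecast that the transition state would be early holds: the transition state is early.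

The energies remain, and their convention comes before them: barriers are counted from the complex of the two partners; unless something else is named they are given in free energy (harmonic, 1 atm), in the gas phase, at ωB97M-V/def2-TZVP//B3LYP-D3(BJ)/def2-SVP. The ring closure comes with a reaction energy of -25.6 kcal/mol in free energy (harmonic, 1 atm) between the minima at the two ends of the path at ωB97M-V/def2-TZVP//B3LYP-D3(BJ)/def2-SVP in the gas phase. The climb to the saddle point comes out as a 15.4 kcal/mol barrier in free energy (harmonic, 1 atm) above the complex of the two partners at ωB97M-V/def2-TZVP//B3LYP-D3(BJ)/def2-SVP in the gas phase. The blind forecast of 18.0 kcal/mol for the barrier in free energy (harmonic, 1 atm) above the complex of the two partners at ωB97M-V/def2-TZVP//B3LYP-D3(BJ)/def2-SVP in the gas phase lies 2.6 kcal/mol over the calculated value.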